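`CC(C)(C)[N+:7](=[CH2:9])[C-:6](C#N)[C:2](C)=[O:4]`

How much of the new bond between O4 and C9 has to exist by the time this molecule stands at the top of its barrier? Begin with the drawing: `CC(C)(C)[N+:7](=[CH2:9])[C-:6](C#N)[C:2](C)=[O:4]>>CC(C)(C)[N:7]1[CH2:9][O:4][C:2](C)=[C:6]1C#N`. As drawn, from left to right, this step is a ring closure of an acyl azomethine ylide to a 4-oxazoline.

Read the left side atom by atom. N7 bears a tert-butyl group and a formal positive charge, and it is doubly bonded to the methylene end C9. Its other neighbour, C6, carries a formal negative charge and the cyano group. C6 is also joined to C2, the carbonyl carbon of an acetyl group, whose oxygen is O4. The right side is a five-membered ring. Which bonds have to change to get there? C9-O4 forms, and no bond breaks outright. N7-C9 drops to a single bond, C2-O4 drops to a single bond, and C6-C2 rises to a double bond. The drawing is silent on timing. What has to be known, then? How close O4 stands to C9 at the saddle point, how the neighbouring bonds stand there, and how high that point lies.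

Distance comes first. The optimised structures have C9-O4 measuring 2.05 Å at the transition state and C9-O4 measuring 1.46 Å at the product end of the path. A distance alone leaves the bonding open, and bonding needs its own measure. Charges are IAO charges and bond orders are Wiberg bond orders in the IAO basis, at B3LYP-D3(BJ)/def2-SVP. C9-O4 has made 32% of its change in bond order at the transition state. The saddle point has a bond order of 0.35 for C9-O4. And the bonds of the drawn framework? At that same point the calculation has a bond order of 1.33 for C6-C2, a bond order of 1.47 for N7-C9 and a bond order of 1.45 for C2-O4.

Does charge move on the oxygen, on the carbon, or on both? For the methylene end the structures give -0.19 e on C9 at the reactant end of the path and -0.02 e on C9 at the transition state. On the oxygen side the values are -0.47 e on O4 at the reactant end of the path and -0.45 e on O4 at the transition state.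

Where between the two ends does the saddle point lie? This is an early transition state. Does anything sit on the way to the ring? The path runs in two stages through a single transition state, with no minimum between them.

That leaves the energy, and it needs its terms stated. What follows is electronic energy at ωB97M-V/def2-TZVP on geometries from B3LYP-D3(BJ)/def2-SVP in the gas phase, with each barrier counted from the reactant at its lowest located minimum, wherever nothing else is named. How high is the climb? The calculation gives a barrier of 1.7 kcal/mol in electronic energy above the reactant at its lowest located minimum at ωB97M-V/def2-TZVP//B3LYP-D3(BJ)/def2-SVP in the gas phase. And where does the step end? It ends with a reaction energy of -15.0 kcal/mol in electronic energy between the reactant and the product, each at its lowest located minimum at ωB97M-V/def2-TZVP//B3LYP-D3(BJ)/def2-SVP in the gas phase.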